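In this case the forecaster had the structures, the bonds that change, the level, the medium and the question. It had no energy, no length and no bond order from the calculation. The step as drawn runs `FC(F)(F)O/[C:8](=[CH:2]\CCC[CH:6]=[CH2:1])[CH:5]=[CH2:9]>>FC(F)(F)O[C:8]1=[CH:5][CH2:9][CH2:1][C@H:6]2CCC[C@@H:2]21`. The step drawn here, read from left to right, is an intramolecular Diels-Alder reaction.

Two bonds form, C2-C6 and C9-C1. In the drawing, C8-C5 rises to a double bond, while C2-C8, C5-C9 and C6-C1 each drop to a single bond. A trifluoromethoxy group sits on C8, and a chain of three methylene groups links C2 to C6. The drawn product carries a six-membered ring fused to a five-membered ring. The path discussed in this case is the one whose ring fusion is trans at the saddle point.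

The forecaster reasoned that the oxygen on C8 would donate weakly into the conjugated unit. The trifluoromethyl group would pull electron density back, and the forecaster concluded that the net influence of the substituent on the barrier should be small. The plain terminal alkene, with no activating group, was thought to leave the step thermally demanding. The tether was expected to help by holding the partners close. It should also exact a cost on the way to the transition state. From these points the forecaster inferred a figure for the barrier.

For the geometry, the forecaster reasoned that the tether would bias the two forming bonds strongly. It expected C2-C6 to be the shorter of the two at the transition state. C9-C1 would have to stretch around to the terminal carbon of the conjugated unit. The forecaster pictured both bonds well beyond normal lengths and the diene already flattened toward the product. The transition state should therefore lie centrally on the path.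

Turning to the calculation, here the level is ωB97M-V/def2-TZVP//B3LYP-D3(BJ)/def2-SVP in the gas phase, energies are told in electronic energy and a barrier is measured from the minimum at the reactant end of the path, save where something else is named. The calculation gives a 24.9 kcal/mol barrier at ωB97M-V/def2-TZVP//B3LYP-D3(BJ)/def2-SVP in the gas phase, in electronic energy, above the minimum at the reactant end of the path. The blind forecast of 27.5 kcal/mol for the barrier in electronic energy above the minimum at the reactant end of the path at ωB97M-V/def2-TZVP//B3LYP-D3(BJ)/def2-SVP in the gas phase lies 2.6 kcal/mol over the calculated value. For the step as a whole there is a reaction energy of -38.9 kcal/mol at ωB97M-V/def2-TZVP//B3LYP-D3(BJ)/def2-SVP in the gas phase, in electronic energy, between the minima at the two ends of the path.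

The geometry comes next. The optimised saddle point has C2-C6 measuring 2.23 Å at the transition state; the forecast of 2.15 Å for C2-C6 is 0.08 Å shorter than the calculated value and counts as a hit. The second new bond appears with C9-C1 measuring 2.24 Å; the forecast of 2.45 Å for C9-C1 is 0.21 Å longer than the calculated value. For scale, the finished rings hold C2-C6 measuring 1.53 Å at the product end of the path and C9-C1 measuring 1.54 Å.

How far have the bonds come at the saddle point? Charges are IAO charges and bond orders are Wiberg bond orders in the IAO basis, at B3LYP-D3(BJ)/def2-SVP. The bond order of C2-C6 at the transition state, 0.35, and that of C9-C1, 0.39, are about the same. Within the conjugated unit the computed structure has a bond order of 1.35 for C8-C5 at the transition state and a bond order of 1.45 for C2-C8. The two remaining bonds of the reacting framework show a bond order of 1.51 for C5-C9 and a bond order of 1.52 for C6-C1. C2-C6 stands at 35% of its change in bond order, and C9-C1 stands at 38% of its change in bond order. The two forming bonds have made 37% of their change in bond order on average, with a synchronicity of 0.95 at the transition state. At the transition state, C9-C1 and C2-C6 are about equally far along, and the path has a single stage. The blind forecast that the transition state would be central does not hold: the saddle point is early.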